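Student: How high is the barrier when `C1=C[C@H]2N[C@H]2C1` opens to `C1=CCNC=C1`, and what does the saddle point look like?

Tutor: Let us begin where a forecaster began who saw only the drawn structures. The forecaster thought of a hydrogen walk joined to a ring opening in one event. It reasoned that a shift of hydrogen between neighbouring carbons would be costly if it had to happen alone. The forecaster argued that the opening of the three-membered ring and the lone pair on nitrogen should ease that cost. The barrier was expected to stay below that of a bare hydrogen walk. For the hydrogen itself, the forecaster pictured a bent bridge between two carbons that would still be bonded to each other. It reasoned that the old bond to hydrogen should be stretched, and that the new contact should be somewhat longer than the old one. The forecaster judged that the hydrogen would be close to midway while the carbon-carbon bond would be only partly broken, and it concluded that the transition state should be central.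

Now read the labelled reaction, `N1[C@@H:5]2[CH:7]=[CH:8][CH2:1][C@H:2]12>>N1[CH:5]=[CH:7][CH:8]=[CH:1][CH2:2]1`. In the reactant a five-membered carbon ring shares the edge C5-C2 with a three-membered ring that holds the nitrogen. C5-C2 breaks, and the nitrogen stays attached to both carbons, so the product ring has six members. H1 leaves C1, where C1-H1 breaks, and lands on C2, where C2-H1 forms. C1-C8 rises to a double bond, C8-C7 drops to a single bond and C7-C5 rises to a double bond.

Take the geometry of the hydrogen transfer to start with. The optimised saddle point has a C2-H1 distance of 1.49 Å at the transition state. On that contact, the forecast of 1.42 Å for C2-H1 was 0.07 Å too short, which counts as a hit. The bond that H1 is leaving starts from a C1-H1 distance of 1.11 Å at the reactant end of the path, and the saddle point shows a C1-H1 distance of 1.22 Å at the transition state. The forecast of 1.33 Å for C1-H1 was 0.11 Å too long, which counts as a hit. The ring bond goes from a C5-C2 distance of 1.50 Å at the reactant end of the path to a C5-C2 distance of 2.20 Å at the transition state.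

How far has each bond come? A word on terms: by bond order is meant the Wiberg bond order in the IAO basis, by charge the IAO charge, at B3LYP-D3(BJ)/def2-SVP. For the ring bond, C5-C2 has covered 70% of the way to its product bond order at the transition state. For the two bonds to hydrogen, C1-H1 has covered 37% of the way to its product bond order, and C2-H1 has covered 32% of the way to its product bond order. Over all three, the three forming and breaking bonds have made 46% of their change in bond order on average. As to where the saddle point lies on the path, the blind forecast that the transition state would be central holds: the saddle point is central.

The motion across the top belongs to a single imaginary frequency of 1212i cm-1, and of the stretching of the three forming and breaking bonds in the imaginary mode, C2-H1 makes up 81%.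

That leaves your question about the height. The convention comes in one sentence: the level is ωB97M-V/def2-TZVP//B3LYP-D3(BJ)/def2-SVP in the gas phase and the energies are given in electronic energy, unless something else is named; a barrier is counted from the minimum at the reactant end of the path. The geometry level itself yields a barrier of 52.9 kcal/mol in electronic energy above the minimum at the reactant end of the path at B3LYP-D3(BJ)/def2-SVP in the gas phase. The calculation then finds a barrier of 59.3 kcal/mol in electronic energy above the minimum at the reactant end of the path at ωB97M-V/def2-TZVP//B3LYP-D3(BJ)/def2-SVP in the gas phase. Set against that number, the blind forecast of 39.0 kcal/mol for the barrier in electronic energy above the minimum at the reactant end of the path at ωB97M-V/def2-TZVP//B3LYP-D3(BJ)/def2-SVP in the gas phase was 20.3 kcal/mol too low.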